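`CC(C)/[CH:5]=[S+:6]/[O-:4].C1CC([CH:3]=[CH2:1])C1>>CC(C)[C@H:5]1[S:6][O:4][CH2:1][C@@H:3]1C1CCC1`

`CC(C)/[CH:5]=[S+:6]/[O-:4].Clc1cccc([CH:3]=[CH2:1])c1>>CC(C)[C@@H:5]1[S:6][O:4][CH2:1][C@H:3]1c1cccc(Cl)c1`

The two reactions shown share their class: either one, taken from left to right as drawn, is a 1,3-dipolar cycloaddition of a sulfine (a thiocarbonyl oxide) to an alkene.

The cyclobutyl member and the 3-chlorophenyl member differ in one group, the group on C3: a cyclobutyl ring in the first, a 3-chlorophenyl ring in the second. On the left-hand side of each reaction stand two separate molecules. One is the sulfine, in which C5 carries an isopropyl group and a hydrogen and is double-bonded to S6, with S6 formally positive and its oxygen O4 formally negative. The other is an alkene with a double bond between C3 and C1, where C1 is the methylene end and C3 bears the varied group. On the right-hand side stands one neutral molecule, a saturated five-membered ring with one sulfur, one oxygen and three carbons. Around this ring the atoms run C5, S6, O4, C1, C3 and back to C5. Two bonds form: C5-C3 and O4-C1. C5-S6 drops to a single bond, and C3-C1 drops to a single bond. The formal charges on S6 and O4 are gone. The varied group sits directly on C3, an atom whose bonds change: an alkene carbon on the left-hand side, and on the right-hand side the ring carbon between C1 and C5. In the 3-chlorophenyl member, the ring carbon bearing the chlorine stands three bonds from C3.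

For both members the reaction energy is taken between the separate, relaxed molecules of the two sides, right-hand side less left-hand side; the structures of reactants and products were optimised once, in the gas phase, and both media use them; a difference of 1.0 kcal/mol or less is too close to call; above that, the lower reaction energy is the more negative or less positive one; neither the kind of energy nor the level changes: each number is an electronic reaction energy at B3LYP-D3(BJ)/def2-SVP. In the gas phase, -45.0 kcal/mol is computed as the reaction energy of the cyclobutyl member, -42.4 kcal/mol as that of the 3-chlorophenyl member; the cyclobutyl member's reaction energy is the lower of the two, by 2.6 kcal/mol. The cyclobutyl member's reaction energy in a conductor-like polarizable continuum model of acetonitrile amounts to -42.1 kcal/mol, the 3-chlorophenyl member's to -38.9 kcal/mol, so that the cyclobutyl member lies 3.2 kcal/mol lower. The 3-chlorophenyl member's reaction energy less the cyclobutyl member's equals the energy of an exchange on paper, in which the 3-chlorophenyl member's reaction runs forwards and the cyclobutyl member's backwards. The shifts from the gas phase to the conductor-like model of acetonitrile are +2.9 kcal/mol (the cyclobutyl member) and +3.5 kcal/mol (the 3-chlorophenyl member): the difference goes from +2.6 kcal/mol to +3.2 kcal/mol, a change of 0.6 kcal/mol. For this class the count runs over 480 pairs, which draw on 376 reactions: the median sizes are 3.4 kcal/mol for the shift of a reaction energy and 0.6 kcal/mol for the change of a difference; in eight pairs out of ten the change stays at 1.1 kcal/mol or less; a lower member can be named in the gas phase in 374 pairs: in the conductor-like model of acetonitrile the same member is lower in 338, the other in none, and the call is too close in 36; this pair was itself counted. If a further pair from the class is to be judged, carry the difference in the gas phase over unchanged; eight times out of ten the difference in the conductor-like model of acetonitrile lies within 1.1 kcal/mol of that; the ranking is kept in 338 of 374 ranked pairs; for a single reaction energy the median shift is 3.4 kcal/mol, two times the difference's 0.6 kcal/mol or more; the 1.1 kcal/mol reflects how the differences scatter, not how accurate the continuum model is. This pair's own difference changes by 0.6 kcal/mol between the two settings, within the rule's 1.1 kcal/mol; and the cyclobutyl member keeps the lower reaction energy from the gas phase to the conductor-like model of acetonitrile.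

How often such an estimate holds was counted on some computed cases of the class; for further cases it may hold less often.

Oxidised sulfur needs a larger basis than def2-SVP. With the geometries unchanged, a better level, ωB97M-V/def2-TZVP, gives gas-phase reaction energies of -36.3 kcal/mol for the cyclobutyl member and -34.4 kcal/mol for the 3-chlorophenyl member.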